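A first look at `C[C@@H:1]1[N:7]=[N:3][CH2:5][CH:4]=[C:8]1Br>>C/[CH:1]=[C:8](/Br)[CH:4]=[CH2:5].[N:7]#[N:3]` finds a six-membered ring in which an azo linkage stands opposite an alkene. The forecaster thought of a ring that would open at two places in one event, with the azo unit leaving as dinitrogen. What can be read off the drawing with certainty? C1 carries the methyl group and is joined to N7. C5 is a bare methylene, joined to N3 and to C4. C8 carries the bromine atom and holds the ring double bond to C4, while N3 and N7 are doubly bonded to each other. Two bonds break, C1-N7 and C5-N3. C1-C8 rises to a double bond, C4-C5 rises to a double bond, N3-N7 rises to a triple bond, and C8-C4 drops to a single bond.

The step drawn here, read from left to right, is a retro-Diels-Alder loss of dinitrogen from a 3,6-dihydropyridazine to a diene.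

What should such a step cost, and what should its saddle point look like? The forecaster reasoned that the dinitrogen triple bond and the conjugation in the diene would be strong driving forces. It reasoned that a strongly exothermic step should pass through an early transition state, with the ring only slightly opened. The forecaster judged the two breaking bonds to be unequal. Stretching C1-N7 should build allylic character over C1, C8 and C4, and the forecaster thought that the methyl group and the bromine atom should support it, probably mistakenly for the bromine atom, which sits on the middle carbon of that unit and can do little there. Stretching C5-N3 should build allylic character too, with less support at a bare methylene end. The forecaster expected C1-N7 to be clearly the more advanced bond, and C5-N3 would stay closer to a normal single bond. The forecaster concluded with one figure for the barrier and one distance for each of these bonds.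

What has to be settled first is whether one saddle point carries the ring all the way to the fragments. The path has a single stage, with a single imaginary frequency of 525i cm-1. Before any height can mean anything, its terms have to be fixed. Energies are given in enthalpy at ωB97M-V/def2-TZVP//B3LYP-D3(BJ)/def2-SVP in the gas phase, unless something else is named, and a barrier is counted from the reactant at its lowest located minimum. How much does the change release overall? Here the calculation finds a -38.8 kcal/mol reaction energy in enthalpy between the separate, relaxed molecules of the two sides at ωB97M-V/def2-TZVP//B3LYP-D3(BJ)/def2-SVP in the gas phase.

That figure says nothing yet about the climb to the saddle point. How high is that climb, and how much does it depend on the method? The barrier in enthalpy above the reactant at its lowest located minimum in the gas phase, always with the saddle point and the minima on both sides as optimised at B3LYP-D3(BJ)/def2-SVP, comes to 11.2 kcal/mol at B3LYP-D3(BJ)/def2-SVP, 15.5 kcal/mol at PBE0-D3(BJ)/def2-SVP, 17.3 kcal/mol at ωB97X-D/def2-SVP, 15.4 kcal/mol at ωB97X-D/def2-TZVP and 14.6 kcal/mol at ωB97M-V/def2-TZVP. The blind forecast of 27.0 kcal/mol for the barrier in enthalpy above the reactant at its lowest located minimum at ωB97M-V/def2-TZVP//B3LYP-D3(BJ)/def2-SVP in the gas phase was 12.4 kcal/mol too high.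

One more question concerns the surroundings: what does a continuum medium do to that climb? Going from the gas phase to the SMD (solvation model based on density) continuum model of acetonitrile at B3LYP-D3(BJ)/def2-SVP, in electronic energy, raises the barrier, counted from the reactant at its lowest located minimum, by 2.5 kcal/mol. Going from the gas phase to the SMD (solvation model based on density) continuum model of toluene at B3LYP-D3(BJ)/def2-SVP, in electronic energy, raises the barrier, counted from the reactant at its lowest located minimum, by 1.4 kcal/mol.

The geometry is still open, and the ring itself has to answer for it. Take C1-N7, the bond at the carbon with the methyl group. The path runs from a C1-N7 distance of 1.50 Å at the reactant end of the path to a C1-N7 distance of 1.85 Å at the transition state. The forecast of 2.30 Å for C1-N7 was 0.45 Å too long.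

The bond at the methylene end, C5-N3, needs the same test. Here the calculation has a C5-N3 distance of 1.49 Å at the reactant end of the path, then a C5-N3 distance of 1.86 Å at the transition state. The forecast of 2.00 Å for C5-N3 was 0.14 Å too long, which counts as a hit.

A second measure is worth having for these two bonds. By bond order is meant the Wiberg bond order in the IAO basis, by charge the IAO charge, at B3LYP-D3(BJ)/def2-SVP. The bond order of C1-N7 at the transition state, 0.56, and that of C5-N3, 0.56, are about the same. Along the path C5-N3 and C1-N7 change together, and the calculation assigns a synchronicity of 0.98 at the transition state. The forecast that C1-N7 would be clearly the more advanced bond does not hold. And the motion across the saddle point itself, how is it shared out? Of the stretching of the two breaking bonds in the imaginary mode, C1-N7 makes up 43%, and of the stretching of the two breaking bonds in the imaginary mode, C5-N3 makes up 57%.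

What about the bonds that stay in the fragments? The nitrogen pair shows an N3-N7 bond order of 2.38 at the transition state. Among the carbons the calculation has a C1-C8 bond order of 1.25, a C4-C5 bond order of 1.29 and a C8-C4 bond order of 1.55.

One question is left: how far along the whole change does this structure stand? C1-N7 stands at 41% of its change in bond order, and C5-N3 stands at 43% of its change in bond order. The two breaking bonds have made 42% of their change in bond order on average. The blind forecast that the transition state would be early does not hold: the transition state is central.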